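On the ring side of the amide in `C[C@@H](O)CNC[C:6](=[O:1])[N:3]1[CH2:2]Cc2ccccc2[C@@H:4]1[c:5]1ccccc1`, molecule A, nitrogen N3 carries C2, a ring methylene, and C4, a ring carbon with a phenyl group on it, while C6 on the carbonyl side leads through a methylene group to a secondary amine. In `CCO[C:11](=O)[C@@H:13]1C[S:9][C@@H:7]([c:15]2cccc[cH:8]2)[N:10]1[C:14](=[O:12])[c:16]1cn(C[C@@H](O)CO)nn1`, molecule B, nitrogen N10 carries C13, a ring carbon with an ethyl ester on it, and C7, a ring carbon with a phenyl group on it and a bond to the ring sulfur S9, while C14 on the carbonyl side is bonded straight to C16 of a triazole ring. Both energies and geometries stem from a neural network potential, OrbMol v2. Put the drawings side by side and the shared plan reads off at once: the amide nitrogen sits in a ring, the carbonyl sits outside that ring, and a ring carbon on the nitrogen bears a phenyl group. In each the step is a turn around the carbon-nitrogen bond of a tertiary amide. The differences at the amide start with the ring. Molecule A has a six-membered ring fused to a benzene ring, and C2 leads through a further methylene into that benzene ring. Molecule B has a five-membered ring running from N10 through C13, a methylene group, S9 and C7 back to N10, with a group on each carbon beside the nitrogen. The carbonyl partners part ways too: a methylene group in molecule A, an aromatic triazole in molecule B. The molecules differ in more than the groups beside the axis. At the far ends, molecule A finishes in a secondary alcohol on a propyl chain, and molecule B finishes in a diol on a propyl chain hanging from a triazole nitrogen.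

Take molecule A first, with O1 as the marker to follow. Before the turn C2 of molecule A stands on the side of O1, and after the turn C4 does. C6-N3 of molecule A reads 1.44 Å at the saddle point, against 1.36 Å before the turn and 1.38 Å after the turn. C4-C5 of molecule A turns as well on the way. That bond is the one holding the phenyl group. Values are gas-phase electronic energy, counted from the starting minimum. The turn takes a climb of 13.8 kcal/mol to the saddle point for molecule A. A single starting conformer stands behind each barrier. The end of molecule A lies 8.6 kcal/mol above the start. OrbMol v2 imitates ωB97M-V in def2-TZVPD.

Now molecule B, with O12 as the marker. The side of O12 of molecule B is held by C13 before the turn and by C7 after the turn. The dihedral angle O12-C14-N10-C7 of molecule B reads 55° in the transition state, against about 175° before the turn and about -10° after the turn. The torsion angle O12-C14-N10-C13 of molecule B goes from about -5° before the turn to -73° in the transition state and to about 155° after the turn. Before the turn C14-N10 of molecule B is 1.36 Å, at the saddle point 1.44 Å, after the turn 1.37 Å. The angle sum at N10 of molecule B reads about 340° at the transition state, against 360° before the turn and 359° after the turn. At the saddle point both groups on N10 of molecule B lean toward O12, one on each face of the carbonyl plane. The group joined through C11-C13 of molecule B turns as well. The group joined through C7-C15 of molecule B turns as well. The dihedral angle S9-C7-C15-C8 of molecule B goes from about -80° before the turn to -168° at the transition state and to about -105° after the turn. Over the top lies a barrier of 18.9 kcal/mol for molecule B, alongside a return barrier of molecule B of 17.0 kcal/mol. The step of molecule B ends 1.9 kcal/mol above its start. The barrier of molecule B is 5.1 kcal/mol higher than that of molecule A. Keep the drawings beside that gap: C13 and C7 each carry a group on the ring, while C2 of molecule A is a ring methylene. Each molecule has a single located transition state here, and more may exist.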